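`Cl[C:5]([CH:4]=[CH2:2])=[CH2:7].O=C1C=C(F)C(=O)[CH:11]=[CH:6]1`
`Cl[C:5]([CH:4]=[CH2:2])=[CH2:7].O=C1C=CC(=O)[CH:9]=[C:1]1F`

Start with what is drawn. The diene `Cl[C:5]([CH:4]=[CH2:2])=[CH2:7]` carries chlorine on C5, an inner carbon of the four-carbon chain; its two methylene ends are C2 and C7, and C7 is the end bonded directly to C5. The quinone `O=C1C=CC(=O)C(F)=C1` is a six-membered ring with two carbonyl groups and two ring double bonds. One of these, C6-C11, bears only hydrogens: `O=C1C=C(F)C(=O)[CH:11]=[CH:6]1`. The other, C1-C9, has fluorine on C1: `O=C1C=CC(=O)[CH:9]=[C:1]1F`. C11 is bonded to the carbonyl carbon that also has the fluorinated carbon as its neighbour, and C6 to the opposite carbonyl carbon.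

The fork has three branches. The diene can add across either double bond of the quinone, C7 can bond to either carbon of that double bond, and each pairing comes in an endo and an exo form. On path 1 (endo) and path 2 (exo), C2-C6 and C7-C11 form. On path 3 (endo) and path 4 (exo), C2-C11 and C7-C6 form. On path 5 (endo) and path 6 (exo), C2-C1 and C7-C9 form. On path 7 (endo) and path 8 (exo), C2-C9 and C7-C1 form. Written out for path 2, the change is `Cl[C:5]([CH:4]=[CH2:2])=[CH2:7].O=C1C=C(F)C(=O)[CH:11]=[CH:6]1>>O=C1C=C(F)C(=O)[C@@H:11]2[CH2:7][C:5](Cl)=[CH:4][CH2:2][C@H:6]12`. In every path the reacting atoms make a ring of six atoms at the transition state.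

From the structures alone, the forecaster reasoned that the endo form should have the smaller barrier in every pairing, and that this gap should outweigh the choice of which end bonds where. It thought that chlorine on C5 would make C7 the more nucleophilic end, which should then seek the more electrophilic quinone carbon. On the unsubstituted double bond the forecaster judged that this carbon would be C6, by a small margin. On the fluorinated double bond it expected C9 to be the better partner for C7, and bonding of C7 at C1 should then give the largest barriers of all. The forecaster argued that the unsubstituted double bond would react with smaller barriers overall.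

Before any energy, the convention: energies are given in electronic energy at ωB97M-V/def2-TZVP//B3LYP-D3(BJ)/def2-SVP in the gas phase, unless something else is named, and a barrier is counted from the separated molecules. On the order of the eight barriers, the blind forecast that the barriers would rise in the order path 3, path 1, path 4, path 2, path 5, path 6, path 7 and path 8 does not hold: in rising order of the barrier in electronic energy above the separated molecules at ωB97M-V/def2-TZVP//B3LYP-D3(BJ)/def2-SVP in the gas phase: path 1, 13.4 kcal/mol, and path 3, 13.4 kcal/mol, about the same; path 7, 15.6 kcal/mol, and path 5, 15.9 kcal/mol, and path 4, 16.1 kcal/mol, and path 2, 16.2 kcal/mol, about the same; path 6, 18.2 kcal/mol, and path 8, 18.3 kcal/mol, about the same.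

For the two endo additions to the unsubstituted double bond, the barrier in electronic energy above the separated molecules at ωB97M-V/def2-TZVP//B3LYP-D3(BJ)/def2-SVP in the gas phase of path 1 and that of path 3 lie 0.0 kcal/mol apart, which counts as about the same. Between them, path 1 and path 3 lie too close to name a winner. Across all eight, the calculation gives a range of 4.9 kcal/mol between the lowest and the highest value of the barrier in electronic energy above the separated molecules at ωB97M-V/def2-TZVP//B3LYP-D3(BJ)/def2-SVP in the gas phase in the series.

What do the saddle points look like? One note comes beforehand: bond orders are Wiberg bond orders in the IAO basis and charges are IAO charges, at B3LYP-D3(BJ)/def2-SVP. As to their position, the transition state is early in all eight paths. For the endo member of the C7-C11 pairing, at the transition state of path 1, C2-C6 and C7-C11 are about equally far along. Its exo counterpart gives this result: at the transition state of path 2, C7-C11 and C2-C6 are about equally far along. The optimised structures show a synchronicity of 0.99 at the transition state of path 1 and a synchronicity of 0.89 at the transition state of path 3. The products remain, and the reaction energies come out as follows, in rising order of the reaction energy in electronic energy between the separate, relaxed molecules of the two sides at ωB97M-V/def2-TZVP//B3LYP-D3(BJ)/def2-SVP in the gas phase: path 5, -46.7 kcal/mol, and path 6, -46.7 kcal/mol, and path 7, -46.7 kcal/mol, and path 8, -46.7 kcal/mol, and path 3, -46.0 kcal/mol, and path 4, -46.0 kcal/mol, and path 1, -45.9 kcal/mol, and path 2, -45.9 kcal/mol, about the same.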